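What could the forecaster see, and what not? It saw two drawn molecules, the drawn product, the bonds that change, and the method that was to be applied. It saw no energy, no distance and no charge. To fix the names: partner A is `[CH2:6]=[N+:7]=[N-:8]`, which bears C6, N7 and N8, and partner B is `C/[CH:4]=[CH:9]/[N+](=O)[O-]`, which bears C4 and C9. The whole change is `[CH2:6]=[N+:7]=[N-:8].C/[CH:4]=[CH:9]/[N+](=O)[O-]>>C[C@@H:4]1[N:8]=[N:7][CH2:6][C@H:9]1[N+](=O)[O-]`. As drawn, partner A is a chain of three atoms, a methylene carbon and two nitrogens, with a formal positive charge on N7 and a formal negative charge on N8. Partner B is an alkene with a methyl group on C4 and a nitro group on C9. Two new bonds are needed: C6-C9 forms and N8-C4 forms. The product `C[C@@H]1N=NC[C@H]1[N+](=O)[O-]` is a five-membered ring that keeps a double bond between its two nitrogens.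

From this the forecaster reasoned toward four commitments. The forecaster thought that the nitro group would draw electron density out of the alkene, so that the dipole should meet it without a prohibitive climb. It reasoned that the pairing asked about, the methylene carbon to the nitro-bearing carbon, should suit the polarity of the two molecules less than the reverse pairing would. The forecaster concluded that the barrier should therefore be somewhat raised, and that the two new bonds should lie closer in length than in a strongly polarised addition. It still expected the carbon-carbon contact to be the shorter of the two, since the carbon end of a diazoalkane was thought to go ahead. The forecaster argued that a reaction trading pi bonds for sigma bonds should release much free energy, so that the transition state should come early, with both contacts still long. It reasoned that counting from the complex should spare part of the cost of bringing two molecules together.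

What has to be known at the start is the geometry of the saddle point, where the reacting atoms form a ring of five. How long is the carbon-carbon contact there? The optimised structure has C6-C9 at 2.24 Å at the transition state, against C6-C9 at 1.53 Å at the product end of the path. On this distance, the blind forecast of 2.28 Å for C6-C9 at the transition state came out 0.04 Å too long, which counts as a hit. And the contact from nitrogen to carbon? In the same structure one finds N8-C4 at 2.17 Å, and the finished ring has N8-C4 at 1.49 Å at the product end of the path. The blind forecast of 2.45 Å for N8-C4 at the transition state came out 0.28 Å too long. The guess that the carbon-carbon contact would be the shorter of the two did not hold.

A distance alone does not say how much of a bond exists, so a second measure is required, and its meaning must be fixed: charges are IAO charges and bond orders are Wiberg bond orders in the IAO basis, at B3LYP-D3(BJ)/def2-SVP. By that measure, the bond order of C6-C9 at the transition state, 0.34, and that of N8-C4, 0.34, are about the same. Within partner B the calculation shows C9-C4 with a bond order of 1.48 at the transition state, and within partner A C6-N7 with a bond order of 1.32 and N7-N8 with a bond order of 2.26. Set against the complete change, on average the two forming bonds stand at 34% of their change in bond order. Where on the path does that place the saddle point? As to its position, the blind forecast that the transition state would be early holds: the saddle point is early.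

Does charge pass between the two molecules on the way? According to the computed charges, partner A has given up 0.14 e of charge at the transition state. The frontier orbitals bear on the direction of that flow: the gap from the HOMO of partner A to the LUMO of partner B at B3LYP-D3(BJ)/def2-SVP, 3.7 eV, is smaller than the gap from the HOMO of partner B to the LUMO of partner A at B3LYP-D3(BJ)/def2-SVP, 6.6 eV.

Only now is an energy needed, and it needs its convention: the level is ωB97M-V/def2-TZVP//B3LYP-D3(BJ)/def2-SVP in the gas phase and the energies are given in free energy (harmonic, 1 M), unless something else is named; a barrier is counted from the complex of the two partners. What lies at the end of the path? The ring closure comes with a reaction energy of -26.9 kcal/mol in free energy (harmonic, 1 M) between the minima at the two ends of the path at ωB97M-V/def2-TZVP//B3LYP-D3(BJ)/def2-SVP in the gas phase. What does it cost to bend the two molecules into the shape of the saddle point? Here, the 19.7 kcal/mol of electronic energy to distort partner A, the 8.5 kcal/mol of electronic energy to distort partner B and the electronic interaction energy of -18.6 kcal/mol between them add up to the barrier of 9.6 kcal/mol in electronic energy above the separated molecules at B3LYP-D3(BJ)/def2-SVP in the gas phase. How high, finally, is the climb in the measure that was asked for? The calculation arrives at a barrier of 21.2 kcal/mol in free energy (harmonic, 1 M) above the complex of the two partners at ωB97M-V/def2-TZVP//B3LYP-D3(BJ)/def2-SVP in the gas phase. For this quantity, the blind forecast of 21.0 kcal/mol for the barrier in free energy (harmonic, 1 M) above the complex of the two partners at ωB97M-V/def2-TZVP//B3LYP-D3(BJ)/def2-SVP in the gas phase came out 0.2 kcal/mol too low, which counts as a hit.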